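I start with what the forecaster had in hand. It had the two structures, the bonds that change, the level and the medium. It had no number from the calculation, no energy and no geometry of the saddle point. I stand in the same spot and write the step down: `COC(=O)C[N:6]=[N+:2]=[N-:9].C[C:1]([N+](=O)[O-])=[CH2:5]>>COC(=O)C[N:6]1[N:2]=[N:9][C@@:1](C)([N+](=O)[O-])[CH2:5]1`.

The step drawn here, read from left to right, is a 1,3-dipolar cycloaddition of an azide to an alkene. Partner A is `COC(=O)C[N:6]=[N+:2]=[N-:9]`, which bears N2, N6 and N9, and partner B is `[CH2:5]=[C:1](C)[N+](=O)[O-]`, which bears C1 and C5.

I read the drawing first. In the product N6 is bonded to C5 and N9 is bonded to C1. Those are the two new bonds. N6-C5 forms at the methylene end of the alkene. N9-C1 forms at the carbon that bears the methyl group and the nitro group. The product holds a five-membered ring, with N2 between N6 and N9. C5-C1 drops to a single bond. N6-N2 drops to a single bond. The ester group stands one carbon away from N6.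

Now the forecast, step by step. The forecaster reasoned that the nitro group on C1 made the alkene electron poor. It expected donation from the azide into the empty orbital of the alkene, and it expected that donation to lower the barrier. It guessed a value for the barrier from there. The forecaster expected the two forming bonds to be unequal. It reasoned that C5 was a terminal methylene with the larger coefficient in the accepting orbital, so N6-C5 should be the shorter bond. The forecaster argued that C1 was becoming a quaternary stereocentre with a methyl and a nitro group, so N9-C1 should stay the longer bond. It guessed a length for each. The forecaster reasoned that both bonds would still be long and that the ring would be far from closed. It concluded that the transition state would be early.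

I leave the reasoning there and turn to the computed path. The path runs in one stage. Its saddle point has a single imaginary frequency of 425i cm-1. How high is that saddle point? Unless the sentence names something else, read every energy as enthalpy at B3LYP-D3(BJ)/def2-TZVP on geometries from B3LYP-D3(BJ)/def2-SVP in the gas phase and every barrier as measured from the separated molecules. The calculation gives a 14.2 kcal/mol barrier in enthalpy above the separated molecules at B3LYP-D3(BJ)/def2-TZVP//B3LYP-D3(BJ)/def2-SVP in the gas phase. The blind forecast of 16.0 kcal/mol for the barrier in enthalpy above the separated molecules at B3LYP-D3(BJ)/def2-TZVP//B3LYP-D3(BJ)/def2-SVP in the gas phase was 1.8 kcal/mol too high, which counts as a hit. For the whole step the optimised structures yield a reaction energy of -19.7 kcal/mol in enthalpy between the separate, relaxed molecules of the two sides at B3LYP-D3(BJ)/def2-TZVP//B3LYP-D3(BJ)/def2-SVP in the gas phase.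

Now the geometry of the saddle point. The optimised structure has N6-C5 at 2.03 Å at the transition state. The forecast of 2.12 Å for N6-C5 was 0.09 Å too long, which counts as a hit. Next I take the other forming bond, with N9-C1 at 2.26 Å. The forecast of 2.42 Å for N9-C1 was 0.16 Å too long. I set both beside the closed ring, which has N6-C5 at 1.47 Å at the product end of the path and N9-C1 at 1.49 Å.

Next I look at the electrons. The charges are IAO charges and the bond orders are of Wiberg's kind, in the IAO basis, at B3LYP-D3(BJ)/def2-SVP. The two forming bonds show a bond order of 0.41 for N6-C5 at the transition state and a bond order of 0.28 for N9-C1. Inside the old azide and alkene frame I read a bond order of 1.40 for N6-N2, a bond order of 1.47 for C5-C1 and a bond order of 2.17 for N2-N9. I put the forming bonds on a scale from start to finish. N6-C5 stands at 42% of its change in bond order, and N9-C1 stands at 29% of its change in bond order. On average the two forming bonds stand at 36% of their change in bond order. The saddle point carries a synchronicity of 0.81 at the transition state. I check the motion as well. N6-C5 makes up 52% of the stretching of the two forming bonds in the imaginary mode, and N9-C1 makes up 48% of the stretching of the two forming bonds in the imaginary mode. On the position of the transition state, the blind forecast that the transition state would be early holds: this is an early transition state. For steps of this kind the more reliable ωB97M-V/def2-TZVP puts the reaction energy about 10 kcal/mol lower than B3LYP-D3(BJ)/def2-TZVP does, which would make it about -30 kcal/mol in enthalpy for this step.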